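What sits on the reacting atoms? In `C[c:10]1[n:5][n:7][cH:6][n:4][n:11]1` the six-membered ring holds four nitrogens and two carbons: C10 bears the methyl group, C6 bears a hydrogen, and each of these carbons has two ring nitrogens as neighbours. In `[CH:3]#[C:9]Br` the bromine stands on C9 and a hydrogen on C3. The reaction as drawn is `C[c:10]1[n:5][n:7][cH:6][n:4][n:11]1.Br[C:9]#[CH:3]>>C[C@:10]12[N:5]=[N:7][C@H:6]([N:4]=[N:11]1)[C:9](Br)=[CH:3]2`. The step drawn here, read from left to right, is a Diels-Alder reaction of an azine with an alkyne. Which bonds have to form? C10-C3 and C6-C9, so that C10 and C6 end up as bridgeheads, linked by two bridges of two nitrogens each and by the two-carbon bridge that keeps the bromine on C9.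

How high should the climb be, judging from the structures alone? The forecaster reasoned that the four nitrogens should give the ring a low-lying empty orbital. The forecaster argued that the alkyne must bend from its linear shape and that alkynes are less nucleophilic than comparable alkenes. The forecaster expected the orbital match with the ring to keep the climb in check.

And the energy of the whole step? The forecaster reasoned that two new carbon-carbon sigma bonds would be bought with one alkyne pi bond and the delocalization of the ring. It judged that the bicyclic product would keep the step from running steeply downhill, and that the real payoff would come only with later loss of dinitrogen.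

What must be settled before any energy is quoted? Energies are given in electronic energy at ωB97M-V/def2-TZVP//B3LYP-D3(BJ)/def2-SVP in the gas phase and a barrier is counted from the separated molecules, unless something else is named. With that settled, how high is the saddle point? The calculation arrives at a barrier of 19.2 kcal/mol at ωB97M-V/def2-TZVP//B3LYP-D3(BJ)/def2-SVP in the gas phase, in electronic energy, above the separated molecules. The blind forecast of 20.0 kcal/mol for the barrier in electronic energy above the separated molecules at ωB97M-V/def2-TZVP//B3LYP-D3(BJ)/def2-SVP in the gas phase lies 0.8 kcal/mol over the calculated value and counts as a hit.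

Does that figure stay put when the same geometries go to other levels? Side by side, the barrier in electronic energy above the separated molecules in the gas phase, always with the saddle point and the minima on both sides as optimised at B3LYP-D3(BJ)/def2-SVP, comes to 15.2 kcal/mol at B3LYP-D3(BJ)/def2-SVP, 16.4 kcal/mol at M06-2X/6-31G(d), 14.4 kcal/mol at PBE0-D3(BJ)/def2-TZVP, 22.0 kcal/mol at ωB97X-D/def2-TZVP and 19.2 kcal/mol at ωB97M-V/def2-TZVP. Measured from the geometry's own level, in electronic energy in the gas phase, the change from B3LYP-D3(BJ)/def2-SVP to M06-2X/6-31G(d)//B3LYP-D3(BJ)/def2-SVP raises the barrier, counted from the separated molecules, by 1.2 kcal/mol. Against that same reference, in electronic energy in the gas phase, the change from B3LYP-D3(BJ)/def2-SVP to PBE0-D3(BJ)/def2-TZVP//B3LYP-D3(BJ)/def2-SVP moves the barrier, counted from the separated molecules, by 0.8 kcal/mol: the two values count as about the same. And for the remaining functional, in electronic energy in the gas phase, the change from B3LYP-D3(BJ)/def2-SVP to ωB97X-D/def2-TZVP//B3LYP-D3(BJ)/def2-SVP raises the barrier, counted from the separated molecules, by 6.8 kcal/mol.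

Where does the step lead? The path shows a -39.1 kcal/mol reaction energy at B3LYP-D3(BJ)/def2-SVP in the gas phase, in electronic energy, between the minima at the two ends of the path. It also shows a -40.3 kcal/mol reaction energy at ωB97M-V/def2-TZVP//B3LYP-D3(BJ)/def2-SVP in the gas phase, in electronic energy, between the minima at the two ends of the path. The step carries a -44.4 kcal/mol reaction energy at ωB97M-V/def2-TZVP//B3LYP-D3(BJ)/def2-SVP in the gas phase, in electronic energy, between the separate, relaxed molecules of the two sides. The blind forecast of -24.0 kcal/mol for the reaction energy in electronic energy between the separate, relaxed molecules of the two sides at ωB97M-V/def2-TZVP//B3LYP-D3(BJ)/def2-SVP in the gas phase lies 20.4 kcal/mol over the calculated value.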